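In `c1cc([c:7]([cH:2]c1/C=C1\OC(=O)C(=C1Br)Br)OCC)OCCc1ncc(CC)cc1.[CH3:6]>>C(C)O[C:7]1C(=CC=C(/C=C2\OC(C(Br)=C2Br)=O)[C@@H:2]1[CH3:6])OCCc1ncc(CC)cc1`, C7 carries the ethoxy group, and the ring carbon on its other side carries the ether oxygen of the chain to the ethyl-substituted pyridine ring. C2 is bonded to C7 and bears a hydrogen; its other ring neighbour carries the alkene side chain. That chain bears a five-membered ring with two bromine atoms. The incoming partner is the methyl radical, with its carbon labelled C6.

In kind, the step is an attack of a small carbon radical at a ring carbon of a six-membered aromatic ring. As drawn, C2-C6 forms and no bond breaks. In the product, C2 carries both the hydrogen and the methyl group, C7-C2 falls to a single bond, and C7 is drawn as the radical carbon beside the ethoxy oxygen.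

Two questions concern the geometry. How far apart are C2 and C6 at the saddle, and what has happened there to the ring bond between C2 and C7? The transition state shows C2-C6 measuring 2.23 Å at the transition state and a C7-C2 distance of 1.40 Å at the saddle. For comparison, the reactant side has C7-C2 of length 1.38 Å at the start of the path. The product side has C7-C2 of length 1.50 Å at the product end of the path and a C2-C6 distance of 1.55 Å in the path's last minimum.

What remains open is the energy: how high does the barrier lie, and where does the step end? For these figures, barriers count from the separate molecules, in gas-phase electronic energy. OrbMol v2 (a neural network potential) gave both geometries and energies. The addition of the methyl radical to C2 faces a 5.8 kcal/mol barrier. The step as a whole has a reaction energy of -21.8 kcal/mol between the separated, relaxed molecules of both sides. The barrier belongs to a single initial conformer. The potential was fitted to ωB97M-V with def2-TZVPD. To agree with DFT on like steps, the energy of the separated reactants was raised by four tenths of a kcal/mol.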